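Let me start with what hangs on each reacting atom. One reactant is `O=[C:4]=[CH2:5]`. Its C5 end is a plain methylene with two hydrogens. Its C4 is the central carbon, and it carries only an oxygen. The other reactant is `CC(C)(C)[CH:9]=[C:7]=O`. Here C9 carries one hydrogen and a tert-butyl group. Next to it sits C7, the central carbon, again with only an oxygen. So the tert-butyl group on C9 is the one alkyl group in the pair. Apart from that group, the two reactants are drawn alike: a terminal carbon, a central carbon, an oxygen.

Now the other side of the arrow. I read `CC(C)(C)[C@H:9]1[C:4](=O)[CH2:5][C:7]1=O`. The drawn product has a ring of four carbons. In it, C9 stands between C4 and C7. C5 also stands between C4 and C7. Both of those atoms keep their oxygens as carbonyl groups. C9 keeps its tert-butyl group and its hydrogen. No hydrogen moves. So each central carbon ends up bonded to the terminal carbon of the other reactant. Two bonds must form: C5-C7 and C4-C9. C5-C4 drops to a single bond. C9-C7 drops to a single bond too.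

As drawn, from left to right, this step is a [2+2] cycloaddition of two ketenes to a cyclobutane-1,3-dione.

What comes next cannot be read off the drawing. The forecaster reasoned from these structures alone. The forecaster reasoned that C7 would be the electrophilic centre. It reasoned that C5 would be the nucleophilic end. It thought the tert-butyl group would make C9 a poor nucleophile. It expected C5 to attack C7 and C4-C9 to close only after that. The forecaster concluded that C5-C7 would change before C4-C9. The forecaster judged that the transition state would sit midway in total progress. It pictured two distinct phases of bond formation passing through a single saddle. It concluded that the path would run in two stages. The forecaster assumed that the tert-butyl group would add to the barrier. It guessed a value for that barrier from the structures.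

I have four things to check on the path: height, position, sequence, shape. I will take them in the order the path gives them.

I walk the path now, from the reactant end. I fix my conventions before any value. Energies are given in electronic energy at B3LYP-D3(BJ)/def2-SVP in the gas phase, unless something else is named, and a barrier is counted from the complex of the two partners. Bond orders are Wiberg bond orders in the IAO basis.

My first stop is a point on the climb. I look at the two forming bonds and at the energy. 25% into the stretch of the path in which the bonds change, the electronic energy at B3LYP-D3(BJ)/def2-SVP in the gas phase stands at 20.4 kcal/mol above the complex of the two partners; C5-C7 is 1.88 Å long (bond order 0.47), C4-C9 is 2.78 Å long (0.08).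

Next I want the top of the path. Where does the transition state lie? The transition state lies at 31% of the stretch of the path in which the bonds change. Now I commit to a height for that saddle. The calculation finds a barrier in electronic energy above the complex of the two partners at B3LYP-D3(BJ)/def2-SVP in the gas phase that comes to 21.1 kcal/mol. Beside it I set a barrier in electronic energy above the complex of the two partners at ωB97M-V/def2-TZVP//B3LYP-D3(BJ)/def2-SVP in the gas phase that comes to 23.7 kcal/mol. The blind forecast of 24.0 kcal/mol for the barrier in electronic energy above the complex of the two partners at B3LYP-D3(BJ)/def2-SVP in the gas phase came out 2.9 kcal/mol too high.

That settles the height. I turn to the place of the saddle. Now the position: the blind forecast that the transition state would be central holds: judged by how far the bond changes have come, the transition state is central. Which bond is ahead at that point? C5-C7 is further along than C4-C9 at the transition state.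

One saddle is a single snapshot. I want the sequence across the whole stretch. When does each bond reach its midpoint? C5-C7 is half changed at 25% of the stretch of the path in which the bonds change, and C4-C9 is half changed at 55% of that stretch. As for the sequence, the blind forecast that C5-C7 would change before C4-C9 along the path holds: along the path C4-C9 lags behind C5-C7.

One question stays open. What shape does the whole path have? The forecast that the path would run in two stages does not hold: the path runs in one stage.

I go on toward the product end. One more stop will do. I read the same two bonds there, with the energy. 99% into the stretch of the path in which the bonds change, the electronic energy at B3LYP-D3(BJ)/def2-SVP in the gas phase stands at 6.2 kcal/mol below the complex of the two partners; C5-C7 is 1.53 Å long (bond order 0.94), C4-C9 is 1.67 Å long (0.86). At 99% of that stretch the path is not yet at its end: the energy there lies 17.8 kcal/mol above the minimum at the product end of the path. The whole step has a -24.0 kcal/mol reaction energy in electronic energy between the minima at the two ends of the path at B3LYP-D3(BJ)/def2-SVP in the gas phase.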